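`C[CH2:3][OH:9].C/[N:6]=[CH:2]/c1ccoc1`

Start with what sits on the reacting atoms. C3 carries a methyl group and the hydroxyl oxygen O9, and H3 is one of its hydrogens; H9 sits on O9. On the other partner, C2 carries the furan ring, N6 carries a methyl group, and a double bond joins C2 and N6. Here is the step as drawn: `C[CH2:3][OH:9].C/[N:6]=[CH:2]/c1ccoc1>>C[CH:3]=[O:9].C[NH:6][CH2:2]c1ccoc1`. As drawn, from left to right, this step is an uncatalysed transfer of two hydrogens from an alcohol to an imine. Which bonds change? H3-C2 and H9-N6 form, while H3-C3 and O9-H9 break. C3-O9 rises to a double bond and C2-N6 drops to a single bond.

How high should the barrier be, judging from the structures alone? The forecaster pictured both hydrogens moving in one concerted event through a cyclic transition state. It reasoned that nothing would activate either partner, with no acid on the nitrogen and no base on the oxygen. The forecaster judged that the methyl on N6 and the furan ring would lower the electrophilicity of C2. The methyl on C3 was thought to help slightly. And the overall energy? The forecaster reasoned that turning the alcohol into the aldehyde would cost energy and that saturating the imine should gain somewhat more. It thought that conjugation with the furan ring would trim that gain, so the products should end below the reactants.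

Now you turn to the calculation. Here the level is ωB97M-V/def2-TZVP//B3LYP-D3(BJ)/def2-SVP in the gas phase, energies are told in electronic energy and a barrier is measured from the separated molecules, save where something else is named. For this saddle point the calculation gives a 30.1 kcal/mol barrier in electronic energy above the separated molecules at ωB97M-V/def2-TZVP//B3LYP-D3(BJ)/def2-SVP in the gas phase. The blind forecast of 40.0 kcal/mol for the barrier in electronic energy above the separated molecules at ωB97M-V/def2-TZVP//B3LYP-D3(BJ)/def2-SVP in the gas phase came out 9.9 kcal/mol too high.

From where do you count, though? Two partners can also be counted from the complex that they form. The same saddle point then carries a 38.6 kcal/mol barrier in electronic energy above the complex of the two partners at ωB97M-V/def2-TZVP//B3LYP-D3(BJ)/def2-SVP in the gas phase. How far apart do the two zeros lie? Counted from the complex of the two partners the barrier in electronic energy at B3LYP-D3(BJ)/def2-SVP in the gas phase is 14.3 kcal/mol higher than counted from the separated molecules. One caution: in a basis of this size each partner borrows the other's basis functions once the two are close, which lowers the complex and the transition state by a few kcal/mol against the separated molecules (basis-set superposition).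

Now hold the structures fixed and change the method. Level after level on the same structures (the saddle point and the minima on both sides, from B3LYP-D3(BJ)/def2-SVP), the barrier in electronic energy above the separated molecules in the gas phase reads 20.0 kcal/mol at B3LYP-D3(BJ)/def2-SVP, 30.4 kcal/mol at M06-2X/def2-TZVP, 23.8 kcal/mol at ωB97X-D/def2-SVP and 30.1 kcal/mol at ωB97M-V/def2-TZVP. From B3LYP-D3(BJ)/def2-SVP to M06-2X/def2-TZVP//B3LYP-D3(BJ)/def2-SVP the barrier, counted from the separated molecules, rises by 10.4 kcal/mol; both barriers are in electronic energy in the gas phase. Likewise, from B3LYP-D3(BJ)/def2-SVP to ωB97X-D/def2-SVP//B3LYP-D3(BJ)/def2-SVP the barrier, counted from the separated molecules, rises by 3.8 kcal/mol; both barriers are in electronic energy in the gas phase.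

Where does the step lead? The path ends with a -0.3 kcal/mol reaction energy in electronic energy between the minima at the two ends of the path at ωB97M-V/def2-TZVP//B3LYP-D3(BJ)/def2-SVP in the gas phase. The same two ends give a 3.3 kcal/mol reaction energy in electronic energy between the minima at the two ends of the path at B3LYP-D3(BJ)/def2-SVP in the gas phase. The two sides show a -2.3 kcal/mol reaction energy in electronic energy between the separate, relaxed molecules of the two sides at ωB97M-V/def2-TZVP//B3LYP-D3(BJ)/def2-SVP in the gas phase. As to the overall energy, the blind forecast of -4.0 kcal/mol for the reaction energy in electronic energy between the separate, relaxed molecules of the two sides at ωB97M-V/def2-TZVP//B3LYP-D3(BJ)/def2-SVP in the gas phase came out 1.7 kcal/mol too low, which counts as a hit.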